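`COC(=O)O[C:1]1=[C:4](C)[CH2:7][S:6](=O)(=O)[CH2:3]1>>COC(=O)O[C:1]([C:4](C)=[CH2:7])=[CH2:3].O=[S:6]=O`

`COC(=O)[C:1]1=[C:4](C)[CH2:7][S:6](=O)(=O)[CH2:3]1>>COC(=O)[C:1]([C:4](C)=[CH2:7])=[CH2:3].O=[S:6]=O`

Read from left to right, both reactions drawn here are of one class: each is a cheletropic loss of sulfur dioxide from a 3-sulfolene to a diene.

The single change between the two structures is the group on C1: the methoxycarbonyloxy member carries a methoxycarbonyloxy group, bound to the ring through its ether oxygen atom, and the methoxycarbonyl member carries a methoxycarbonyl group, bound to the ring through its carbonyl carbon atom. Each reactant is a five-membered ring of four carbon atoms and one sulfur atom, and the sulfur atom bears two oxygen atoms. Going round the ring, C1 is double-bonded to C4, which bears a methyl group; C7 and C3 are methylene carbons, each joined to S6. In both reactions C7-S6 and C3-S6 break, and no new bond joins atoms that were apart. C4-C1 drops to a single bond, C7-C4 rises to a double bond and C1-C3 rises to a double bond. The varied group stands on C1, an atom of both C4-C1 and C1-C3, and C1 lies next to C3, which loses its bond to S6. The bond from C1 to the group is drawn alike on both sides. The products are a diene with the carbon chain C7, C4, C1, C3, bearing the methyl group on C4 and the varied group on C1, and sulfur dioxide, which holds S6 and its two oxygen atoms.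

Two barriers that lie 1.0 kcal/mol or less apart count as too close to call; the two barriers have one kind of zero: the reactant at its lowest located minimum; all barriers here are electronic energies in the gas phase; both levels are asked on one set of geometries, optimised at B3LYP-D3(BJ)/def2-SVP. For the methoxycarbonyloxy member the barrier at B3LYP-D3(BJ)/def2-SVP is 21.3 kcal/mol, for the methoxycarbonyl member it is 22.4 kcal/mol: the two lie 1.1 kcal/mol apart, and the methoxycarbonyloxy member has the lower barrier. The methoxycarbonyloxy member comes to a barrier of 26.8 kcal/mol at B3LYP-D3(BJ)/def2-TZVP, the methoxycarbonyl member to one of 28.0 kcal/mol: the two lie 1.2 kcal/mol apart, and the methoxycarbonyloxy member has the lower barrier. Between B3LYP-D3(BJ)/def2-SVP and B3LYP-D3(BJ)/def2-TZVP the two barriers move by +5.5 kcal/mol (the methoxycarbonyloxy member) and +5.6 kcal/mol (the methoxycarbonyl member); taken as the methoxycarbonyl member's barrier less the methoxycarbonyloxy member's, the gap is +1.1 kcal/mol at B3LYP-D3(BJ)/def2-SVP and +1.2 kcal/mol at B3LYP-D3(BJ)/def2-TZVP, a move of 0.1 kcal/mol. Over 397 counted pairs, made of 293 reactions of this class, a single barrier moves by a median of 5.1 kcal/mol, the gap of a pair by a median of 0.5 kcal/mol, signs left aside; eight of ten gaps keep within 1.2 kcal/mol; 225 of the pairs have a gap that is called at B3LYP-D3(BJ)/def2-SVP: at B3LYP-D3(BJ)/def2-TZVP the order is kept in 183 of these, turned round in none and too close to call in 42; this pair is among those counted. When a further pair of the class is taken up, carry the gap over from B3LYP-D3(BJ)/def2-SVP to B3LYP-D3(BJ)/def2-TZVP unchanged and allow 1.2 kcal/mol, which covers eight cases of ten; a barrier by itself moves by 5.1 kcal/mol in the median, at least twice as far as a gap (0.5 kcal/mol); what is counted is how the change of level carries through a pair, not the error of either level. This pair's own move of the gap, 0.1 kcal/mol, lies within the 1.2 kcal/mol of eight in ten; and the order stands: the lower barrier is the methoxycarbonyloxy member's at B3LYP-D3(BJ)/def2-SVP and at B3LYP-D3(BJ)/def2-TZVP.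

How often such an estimate holds was counted on some computed cases of the class; for further cases it may hold less often.

With the geometries unchanged, a better level, ωB97M-V/def2-TZVP, gives barriers of 35.5 kcal/mol for the methoxycarbonyloxy member and 36.1 kcal/mol for the methoxycarbonyl member.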